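`C[C:3]([CH:2]=[CH2:5])=[CH2:8].CC[C:1]#[C:4]C(=O)OC`

On the alkyne an ethyl group sits on C1 and a methyl ester group on C4, while on the diene a methyl group sits on C3, next to the methylene end C8, and C2 carries a single hydrogen, next to the other methylene end, C5: `C[C:3]([CH:2]=[CH2:5])=[CH2:8].CC[C:1]#[C:4]C(=O)OC>>CC[C:1]1=[C:4](C(=O)OC)[CH2:8][C:3](C)=[CH:2][CH2:5]1`.

The step drawn here, read from left to right, is a Diels-Alder reaction with an alkyne as the dienophile. Turning an acyl group about its bond to the alkyne carbon can give more than one saddle point, and only one of them is given here, so its barrier is not shown to be the lowest; in a check of twelve reactions of ester and ketone alkynes (b3lyp-d3bj with def2-svp, three starts each, one group turned) two or three were found, the next about as high as the lowest on ten.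

The diene is an open chain of four carbons, C8, C3, C2 and C5, with the double bonds C3-C8 and C2-C5 on either side of the single bond C2-C3. The alkyne is an open-chain ester, and its triple bond C1-C4 lies between the carbon of the ethyl group and the carbonyl carbon of the ester. C1 and C4 bear no hydrogen. The product is one molecule, a ring of six carbons in the order C1, C4, C8, C3, C2, C5, and the ring holds two double bonds. Two bonds are new on the product side: C5-C1 and C8-C4. None of the old bonds is gone outright, and what changes on them is their order. C3-C8 drops to a single bond, as does C5-C2. C2-C3 rises to a double bond. C1-C4, triple in the alkyne, is drawn double in the ring.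

Both levels are run on one set of geometries, from B3LYP-D3(BJ)/def2-SVP; the energies are electronic, in the gas phase; reaction energies are differences between the separate, relaxed molecules of the two sides. For this step the calculation gives a reaction energy of -58.9 kcal/mol at B3LYP/def2-SVP and of -68.4 kcal/mol at B3LYP-D3(BJ)/def2-SVP; the shift is -9.5 kcal/mol. In this class, with 393 steps counted, the median shift is -9.3 kcal/mol, with eight of ten between -11.8 kcal/mol and -7.0 kcal/mol; not among those counted, this step lies inside that span. On a further step of the class, the reaction energy at B3LYP-D3(BJ)/def2-SVP is estimated as the one at B3LYP/def2-SVP less 9.3 kcal/mol, with a margin of 2.5 kcal/mol, that span's farthest reach from its median; the margin is on the shift between the two levels alone, not on how accurate either level is. Applied to this step, the rule turns -58.9 kcal/mol into -68.2 kcal/mol (less 9.3 kcal/mol); the calculation at B3LYP-D3(BJ)/def2-SVP has -68.4 kcal/mol, a gap of 0.2 kcal/mol, inside the margin; taken over unchanged, the value at B3LYP/def2-SVP would lie 9.5 kcal/mol from the one at B3LYP-D3(BJ)/def2-SVP.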